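On seeing the two structures, the forecaster thought of a dipolar addition across a carbon-carbon double bond that would close a ring in a single event. What the drawings themselves say is quickly told. The whole step is `Cl[C:7]#[N+:1][O-:4].COC(=O)[C:2](Cl)=[CH2:9]>>COC(=O)[C@@:2]1(Cl)[C:7](Cl)=[N:1][O:4][CH2:9]1`. To fix the names, partner A is `[O-:4][N+:1]#[C:7]Cl`, which bears N1, O4 and C7, and partner B is `[CH2:9]=[C:2](Cl)C(=O)OC`, which bears C2 and C9. C7 carries a chlorine, and C2 carries both a chlorine and the methyl ester group, while C9 is an unsubstituted methylene end. C7-C2 forms and O4-C9 forms, and the product `COC(=O)[C@:2]1(Cl)[CH2:9][O:4][N:1]=[C:7]1Cl` holds these atoms in one ring. C2-C9 drops to a single bond, and C7-N1 drops from a triple to a double bond. At the saddle point the reacting atoms lie in a ring of five, with the ester carbonyl group and the C2-C9 double bond in the arrangement called s-cis.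

The forecaster reasoned that the ester group and the chlorine on C2 should make the alkene a willing taker of electron density from the dipole. It reasoned that the oxygen end of the dipole would reach the open methylene carbon with ease, so that the new carbon-oxygen contact should be the closer of the two at the saddle point. The carbon-carbon contact was expected to stay wider, since the forecaster pictured two substituted carbons meeting there. For the barrier, the forecaster argued that additions of this kind should start from an easy climb, and that the price of bringing two free molecules into one assembly would add to it. The meeting of substituents at C2 was expected to add something further. The forecaster judged that both contacts would still stand well beyond their final values, and it concluded that the saddle point should come early on the path.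

The geometry comes first in the calculation. The optimised saddle point has a C7-C2 distance of 2.29 Å at the transition state, against a C7-C2 distance of 1.51 Å at the product end of the path. For this carbon-carbon contact, the blind forecast of 2.40 Å for C7-C2 at the transition state came out 0.11 Å too long, which counts as a hit. The other new bond appears with an O4-C9 distance of 2.21 Å and an O4-C9 distance of 1.44 Å at the product end of the path. The blind forecast of 2.05 Å for O4-C9 at the transition state came out 0.16 Å too short.

Distances alone leave open how much bonding has developed, and for that a convention is needed: by bond order is meant the Wiberg bond order in the IAO basis, by charge the IAO charge, at B3LYP-D3(BJ)/def2-SVP. On this scale the bond order of C7-C2 at the transition state, 0.24, and that of O4-C9, 0.27, are about the same. The bonds of the starting molecules can be read at the same point, where the analysis shows C7-N1 with a bond order of 2.06 at the transition state, C2-C9 with a bond order of 1.58 and O4-N1 with a bond order of 1.40. Set against the product values, the two forming bonds have made 26% of their change in bond order on average. Regarding the place of the saddle point on the path, the blind forecast that the transition state would be early holds: the saddle point is early.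

The frontier orbitals of the separate molecules are also available, and the gap from the HOMO of partner A to the LUMO of partner B at B3LYP-D3(BJ)/def2-SVP, 5.6 eV, is smaller than the gap from the HOMO of partner B to the LUMO of partner A at B3LYP-D3(BJ)/def2-SVP, 6.8 eV. The charge carried from one molecule to the other can be read from a net charge of 0.01 e on partner A at the transition state.

There remains the energy, and its convention has to be stated beforehand: barriers are counted from the separated molecules; unless something else is named they are given in free energy (harmonic, 1 atm), in the gas phase, at ωB97M-V/def2-TZVP//B3LYP-D3(BJ)/def2-SVP. Ring closure comes with a -36.6 kcal/mol reaction energy in free energy (harmonic, 1 atm) between the separate, relaxed molecules of the two sides at ωB97M-V/def2-TZVP//B3LYP-D3(BJ)/def2-SVP in the gas phase. The climb to the saddle point is found as a 24.0 kcal/mol barrier in free energy (harmonic, 1 atm) above the separated molecules at ωB97M-V/def2-TZVP//B3LYP-D3(BJ)/def2-SVP in the gas phase. Here the blind forecast of 23.0 kcal/mol for the barrier in free energy (harmonic, 1 atm) above the separated molecules at ωB97M-V/def2-TZVP//B3LYP-D3(BJ)/def2-SVP in the gas phase came out 1.0 kcal/mol too low, which counts as a hit.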